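`C[S@@:5]([CH2:9][CH3:8])=[N:7]S(=O)(=O)c1cccc(Cl)c1`

In the reactant, the sulfur S5 bears a methyl group and an ethyl group, attached through the methylene carbon C9; the neighbouring carbon C8 is the methyl end of that ethyl group and carries H8. S5 is double-bonded to the nitrogen N7, and N7 bears an arylsulfonyl group whose benzene ring has a chlorine meta to the sulfonyl sulfur. The reaction as drawn is `C[S@@:5]([CH2:9][CH3:8])=[N:7]S(=O)(=O)c1cccc(Cl)c1>>[CH2:8]=[CH2:9].C[S:5][NH:7]S(=O)(=O)c1cccc(Cl)c1`. The step drawn here, read from left to right, is a syn elimination of a sulfilimine over five centres, the nitrogen taking the beta hydrogen, giving an alkene and a sulfenamide. The left side is one molecule, the sulfilimine, with S5 drawn as a stereocentre of defined configuration. The right side holds two molecules. One is ethene, built from C8 and C9. The other is the sulfenamide, in which S5 is bonded to the methyl group and to N7, and in which N7 carries the former H8 and the arylsulfonyl group; S5 is drawn there with no configuration. On the product side H8-N7 is the new bond. H8-C8 is gone, and C8 has three hydrogens on the left and two on the right. C9-S5 is gone as well, and this bond is the one link between the two-carbon unit and the sulfur. C8-C9, a single bond in the reactant, rises to a double bond in ethene. The sulfur-nitrogen bond is drawn double on the left and single on the right. Both reaction energies are taken between the separate, relaxed molecules of the two sides, the reactant side's energy being taken off the product side's; the level is B3LYP-D3(BJ)/def2-SVP in the gas phase, for geometries and harmonic frequencies too; throughout this class one molecule becomes two. This step's reaction energy: 0.9 kcal/mol in electronic energy, -2.2 kcal/mol with zero-point energy; the correction is -3.1 kcal/mol. Zero-point energy is what vibrations hold even at absolute zero; one molecule ends as two, so some vibrations have turned into free motion, and the product side holds less zero-point energy. Across all classes, over 8,144 computed steps in which one molecule becomes two (none larger than 24 non-hydrogen atoms), the correction has a median of -3.8 kcal/mol, and four in five lie between -5.0 kcal/mol and -2.4 kcal/mol; a step of an unknown class can go by this: take 3.8 kcal/mol off its electronic reaction energy, give or take 1.4 kcal/mol. Among 39 counted steps of this class the median correction is -2.9 kcal/mol; -3.1 kcal/mol to -2.3 kcal/mol holds four in five; this step's own correction lies at the lower end of that range. To estimate the reaction energy with zero-point energy of a further step of this class, take 2.9 kcal/mol off its electronic reaction energy and allow 0.6 kcal/mol, as far as that range reaches from the median; both margins are on the correction between the two kinds of energy, neither on the level's own error. For this step the count of molecules alone leads to -2.9 kcal/mol, the calculation to -2.2 kcal/mol: a gap of 0.7 kcal/mol, inside the count's margin of 1.4 kcal/mol. The class's rule, worked likewise: 0.9 kcal/mol less 2.9 kcal/mol gives -2.0 kcal/mol, 0.2 kcal/mol from the computed -2.2 kcal/mol, inside the class's margin of 0.6 kcal/mol; of the two the class's rule lands nearer. With the geometries unchanged, a better level, ωB97M-V/def2-TZVP, gives this step an electronic reaction energy of +6.2 kcal/mol. With zero-point energy that makes +3.1 kcal/mol, which is uphill, not downhill.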